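I begin with the bonds in `CCO[C:7](/[CH:3]=[CH:1]\[CH:4]=[CH:5]\C)=[C:2]=O>>CCO[C:7]1=[CH:3][CH:1]=[CH:4][C@H:5](C)[C:2]1=O`. C2-C5 forms, and that is the one new bond. Nothing breaks outright. C2-C7 drops to a single bond. C3-C1 drops to a single bond. C4-C5 drops to a single bond. C7-C3 rises to a double bond. C1-C4 rises to a double bond.

Now I walk the chain. It runs C2, C7, C3, C1, C4, C5, so its two ends are the atoms of the new bond. C2 carries the oxygen in both drawings. C7 carries the ethoxy group. C5 carries the methyl group and becomes a stereocentre in the product. The product has a ring of six atoms.

As drawn, from left to right, this step is a six-electron ring closure of a dienylketene to a cyclohexa-2,4-dienone.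

That settles the structures. Three things stay open. How high is the saddle point? From which point do I count it? How far does the count shift with the level and with the medium?

I fix the convention now: energies are given in electronic energy at ωB97M-V/def2-TZVP//B3LYP-D3(BJ)/def2-SVP in the gas phase, unless something else is named, and a barrier is counted from the reactant at its lowest located minimum. The calculation gives a barrier of 5.8 kcal/mol in electronic energy above the reactant at its lowest located minimum at ωB97M-V/def2-TZVP//B3LYP-D3(BJ)/def2-SVP in the gas phase. The path has a starting point of its own. From there the saddle point carries a barrier of 4.5 kcal/mol in electronic energy above the minimum at the reactant end of the path at ωB97M-V/def2-TZVP//B3LYP-D3(BJ)/def2-SVP in the gas phase.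

Now I keep the geometries and change the level. The barrier in electronic energy above the reactant at its lowest located minimum in the gas phase, always with the saddle point and the minima on both sides as optimised at B3LYP-D3(BJ)/def2-SVP, comes to 3.9 kcal/mol at B3LYP-D3(BJ)/def2-SVP, 4.4 kcal/mol at PBE0-D3(BJ)/def2-TZVP, 5.8 kcal/mol at ωB97X-D/6-311+G(d,p), 5.1 kcal/mol at ωB97X-D/def2-SVP and 5.8 kcal/mol at ωB97M-V/def2-TZVP. I measure each shift against the geometry's own level. In turn, going from B3LYP-D3(BJ)/def2-SVP to PBE0-D3(BJ)/def2-TZVP//B3LYP-D3(BJ)/def2-SVP, in electronic energy in the gas phase, moves the barrier, counted from the reactant at its lowest located minimum, by 0.5 kcal/mol, which counts as about the same. Next, going from B3LYP-D3(BJ)/def2-SVP to ωB97X-D/def2-SVP//B3LYP-D3(BJ)/def2-SVP, in electronic energy in the gas phase, raises the barrier, counted from the reactant at its lowest located minimum, by 1.2 kcal/mol. And then, going from B3LYP-D3(BJ)/def2-SVP to ωB97X-D/6-311+G(d,p)//B3LYP-D3(BJ)/def2-SVP, in electronic energy in the gas phase, raises the barrier, counted from the reactant at its lowest located minimum, by 1.9 kcal/mol.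

The medium comes last. I stay at the geometry's own level and swap in a continuum. I take the two solvents in turn. Beginning with one model, going from the gas phase to a conductor-like polarizable continuum model of toluene at B3LYP-D3(BJ)/def2-SVP, in electronic energy, moves the barrier, counted from the reactant at its lowest located minimum, by 0.0 kcal/mol, which counts as about the same. Staying with that solvent and changing the model, going from the gas phase to the SMD (solvation model based on density) continuum model of toluene at B3LYP-D3(BJ)/def2-SVP, in electronic energy, moves the barrier, counted from the reactant at its lowest located minimum, by 0.1 kcal/mol, which counts as about the same. Now the other solvent. Going from the gas phase to a conductor-like polarizable continuum model of acetonitrile at B3LYP-D3(BJ)/def2-SVP, in electronic energy, moves the barrier, counted from the reactant at its lowest located minimum, by 0.1 kcal/mol, which counts as about the same. With its other model, going from the gas phase to the SMD (solvation model based on density) continuum model of acetonitrile at B3LYP-D3(BJ)/def2-SVP, in electronic energy, moves the barrier, counted from the reactant at its lowest located minimum, by 0.2 kcal/mol, which counts as about the same.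

That leaves where the step leads. The calculation finds a reaction energy in electronic energy between the minima at the two ends of the path at B3LYP-D3(BJ)/def2-SVP in the gas phase that comes to -35.0 kcal/mol. The same path has a reaction energy in electronic energy between the minima at the two ends of the path at ωB97M-V/def2-TZVP//B3LYP-D3(BJ)/def2-SVP in the gas phase that comes to -35.7 kcal/mol.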